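`N#Cc1ccc(/[C:1]([CH:3]=[CH2:9])=[CH:10]/[CH:2]=[CH:7]\[CH3:4])cc1>>N#Cc1ccc([C:1](=[CH:3]/[CH3:9])/[CH:10]=[CH:2]\[CH:7]=[CH2:4])cc1`

`CC(C)(C)O/[C:1]([CH:3]=[CH2:9])=[CH:10]/[CH:2]=[CH:7]\[CH3:4]>>CC(C)(C)O[C:1](=[CH:3]/[CH3:9])/[CH:10]=[CH:2]\[CH:7]=[CH2:4]`

As drawn, from left to right, either reaction is a [1,7]-sigmatropic hydrogen shift.

A single change separates the two structures: the 4-cyanophenyl member carries a 4-cyanophenyl group on C1, and the tert-butoxy member carries a tert-butoxy group there. In the 4-cyanophenyl member a carbon of the benzene ring is bonded to C1, with the cyano group at the opposite ring position. In the tert-butoxy member an oxygen atom is bonded to C1, and that oxygen bears the tert-butyl group. Each reactant is an open seven-carbon chain, running C9, C3, C1, C10, C2, C7, C4, with three double bonds: C3-C9, C1-C10 and C2-C7. C9 is a terminal methylene carbon, and C4 is a methyl carbon that bears H4. In both reactions H4 passes from one end of the chain to the other: H4-C9 forms and H4-C4 breaks. Along the chain, C3-C9, C10-C1 and C7-C2 each drop to a single bond, while C1-C3, C2-C10 and C4-C7 each rise to a double bond. C1 is neither of the two atoms that exchange H4: it stands two bonds from C9 and four bonds from C4, and the changed group sits on this inner chain atom. Each product is again an open chain with three double bonds, now C1-C3, C2-C10 and C4-C7. C9 is its methyl carbon, C4 its terminal methylene carbon, and the group stays on C1.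

All barriers here are electronic energies from one level, B3LYP-D3(BJ)/def2-SVP; either member's barrier starts from the reactant at its lowest located minimum; one set of geometries, from the gas phase, serves both media; at 1.0 kcal/mol or less a gap counts as too close to call.

The 4-cyanophenyl member comes to a barrier of 21.7 kcal/mol in the gas phase, the tert-butoxy member to one of 22.9 kcal/mol, a gap of 1.2 kcal/mol with the 4-cyanophenyl member as the lower.

In a conductor-like polarizable continuum model of acetonitrile the barrier is 22.2 kcal/mol for the 4-cyanophenyl member and 23.4 kcal/mol for the tert-butoxy member; the 4-cyanophenyl member's is the lower by 1.2 kcal/mol.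

Between the gas phase and the conductor-like model of acetonitrile the two barriers move by +0.5 kcal/mol (the 4-cyanophenyl member) and +0.5 kcal/mol (the tert-butoxy member): taken as the tert-butoxy member's barrier less the 4-cyanophenyl member's, the gap is +1.2 kcal/mol before the change and after, the same to the tenth.

With 164 pairs of 66 reactions of this class counted, a gap moves by 0.1 kcal/mol in the median where a barrier moves by 0.5 kcal/mol (sizes alone), and by 0.5 kcal/mol or less in eight pairs of ten; counted over the 102 pairs whose gap is called in the gas phase: the same order in the conductor-like model of acetonitrile in 95, the other order in none, too close to call in 7; this pair is among those counted.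

When a further pair of the class is taken up, what the gap is in the gas phase serves as the estimate in the conductor-like model of acetonitrile, and eight of ten stay within 0.5 kcal/mol of that; a barrier by itself moves by 0.5 kcal/mol in the median, at least twice as far as a gap (0.1 kcal/mol); how true the continuum model is lies outside these numbers.

Here the gap moves by 0.0 kcal/mol, which is within the allowance of 0.5 kcal/mol; the 4-cyanophenyl member has the lower barrier in the gas phase and in the conductor-like model of acetonitrile alike: the order holds.

How often such an estimate holds was counted on some computed cases of the class; for further cases it may hold less often.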